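`C[n:9]1[n:5][n:2][c:1](-c2ccc(OC(F)(F)F)o2)[n:3]1`

What sits on the reacting atoms? A methyl group stands on N9, and a furan ring stands on C1. That furan ring carries a trifluoromethoxy group. The ring that holds them has five members, one carbon and four nitrogens. Follow it round and you find that N9 has N5 and N3 as neighbours, while C1 has N2 and N3.

Here is the step as drawn: `C[n:9]1[n:5][n:2][c:1](-c2ccc(OC(F)(F)F)o2)[n:3]1>>C[N-:9][N+:3]#[C:1]c1ccc(OC(F)(F)F)o1.[N:5]#[N:2]`. The step drawn here, read from left to right, is a loss of dinitrogen from a 2,5-disubstituted tetrazole to a nitrile imine.

Two bonds break, C1-N2 and N9-N5, and N5 and N2 leave as dinitrogen. N3 stays bonded to both C1 and N9. In the product as drawn, C1 and N3 share a triple bond, N3 carries a formal positive charge and N9 a formal negative one.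

What would you guess from this? The forecaster mistook C1-N2 for the weaker of the two bonds, which is in fact N9-N5, and reasoned that C1-N2 would lengthen first. It reasoned that stretching C1-N2 would let C1 begin building triple-bond character toward N3. It expected N9-N5 to lag and to snap as the dinitrogen unit completed its departure. The forecaster expected one transition state and no intermediate, and it concluded that the path would run in one stage. The forecaster reasoned that the cost of disrupting the ring would be weighed against the gain of dinitrogen, and it expected a central transition state. The forecaster argued that the ring would have to be disrupted before the stabilisation from dinitrogen could be felt, and it guessed a barrier on those terms.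

Now walk the path with me. Here barriers are counted from the minimum at the reactant end of the path; unless something else is named they are given in electronic energy, in the gas phase, at B3LYP-D3(BJ)/def2-SVP. Likewise, charges are IAO charges and bond orders are Wiberg bond orders in the IAO basis.

Keep your eye on C1-N2 and N9-N5: at 24% of the stretch of the path in which the bonds change the electronic energy at B3LYP-D3(BJ)/def2-SVP in the gas phase is 29.6 kcal/mol above the minimum at the reactant end of the path, with C1-N2 at 1.42 Å (bond order 1.12), N9-N5 at 1.78 Å (0.78).

Where does the transition state lie? The transition state comes at 53% of the stretch of the path in which the bonds change. Look at C1-N2 and N9-N5 once more: at 53% of the stretch of the path in which the bonds change the electronic energy at B3LYP-D3(BJ)/def2-SVP in the gas phase is 43.9 kcal/mol above the minimum at the reactant end of the path, with C1-N2 at 1.80 Å (bond order 0.54), N9-N5 at 2.10 Å (0.37).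

How high is the climb? The calculation gives a barrier of 51.6 kcal/mol in electronic energy above the minimum at the reactant end of the path at ωB97M-V/def2-TZVP//B3LYP-D3(BJ)/def2-SVP in the gas phase. Beside it stands a barrier of 43.9 kcal/mol in electronic energy above the minimum at the reactant end of the path at B3LYP-D3(BJ)/def2-SVP in the gas phase. The blind forecast of 42.0 kcal/mol for the barrier in electronic energy above the minimum at the reactant end of the path at B3LYP-D3(BJ)/def2-SVP in the gas phase came out 1.9 kcal/mol too low, which counts as a hit.

As to position, the blind forecast that the transition state would be central does not hold: judged by how far the bond changes have come at the transition state, 66% on average (under 40% early, over 60% late), the transition state is late; the per cent of the stretch says where it lies on the way, which is another measure. The blind forecast that C1-N2 would change before N9-N5 along the path has the numbers leaning against it: they put N9-N5 ahead, though not by enough on every measure for a firm call. Turning to the shape of the path, the forecast that the path would run in one stage holds: along the path the bonds change in one stage.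

And what remains? At 53% of the stretch of the path in which the bonds change the path is not yet at its end: the energy there lies 22.4 kcal/mol above the minimum at the product end of the path. The step has a reaction energy in electronic energy between the minima at the two ends of the path at B3LYP-D3(BJ)/def2-SVP in the gas phase that comes to 21.5 kcal/mol.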